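`[Cl:5][C:9][Cl:4].CC(=O)[C:1]#[C:6][Si](C)(C)C`

Two bonds to make here, C9-C1 and C9-C6, and none to break outright: `[Cl:5][C:9][Cl:4].CC(=O)[C:1]#[C:6][Si](C)(C)C>>CC(=O)[C:1]1=[C:6]([Si](C)(C)C)[C@@:9]1([Cl:5])[Cl:4]`. The step drawn here, read from left to right, is an addition of a singlet carbene to an alkyne (a cyclopropene forms).

Taking the partners one at a time. The carbene is `[Cl:5][C:9][Cl:4]`: a single carbon, C9, with two chlorine atoms on it, Cl4 and Cl5, and no other neighbour. That leaves C9 with two bonds as drawn. The alkyne is `CC(=O)[C:1]#[C:6][Si](C)(C)C`, and its triple bond runs between C1 and C6. Neither of those carbons bears a hydrogen. C1 bears an acetyl group, attached through the carbonyl carbon. C6 bears a trimethylsilyl group, attached through silicon, which carries three methyl groups. The two alkyne carbons therefore carry different substituents, and C9 has to bond to both of them. None of the bonds inside the acetyl group or the trimethylsilyl group changes as drawn, and neither does the bond from C1 to the acetyl carbon or the one from C6 to silicon.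

C1-C6 is drawn as a triple bond in the alkyne and as a double bond in the product. The product, `CC(=O)[C:1]1=[C:6]([Si](C)(C)C)[C:9]1([Cl:5])[Cl:4]`, has a new three-membered ring made of C1, C6 and C9, and the double bond between C1 and C6 lies inside it. C1 still bears the acetyl group and C6 the trimethylsilyl group, and C9 is now a ring carbon with four neighbours: C1, C6, Cl4 and Cl5.

On geometries from B3LYP-D3(BJ)/def2-SVP throughout: electronic energies in the gas phase, with barriers from the complex of the two partners. A complex of the two molecules lies 8.1 kcal/mol below them at B3LYP-D3(BJ)/def2-SVP, and the saddle point 7.0 kcal/mol below them: counted from the separated molecules the barrier would be negative, so the barriers here count from the complex. Keep basis-set superposition in mind: with a double-zeta basis, partners that sit close use each other's basis functions, so the complex and the saddle point both come out a few kcal/mol too low relative to the separated molecules.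

The barrier of this step: 1.1 kcal/mol at B3LYP-D3(BJ)/def2-SVP; 4.1 kcal/mol at ωB97M-V/def2-TZVP; the move, +3.0 kcal/mol. Eight of ten of the 111 steps of its class computed alike show a move between +2.4 kcal/mol and +5.5 kcal/mol, with a median of +3.5 kcal/mol: this step lies inside that span. In eight of ten or more of these steps the class's median, added to the barrier at B3LYP-D3(BJ)/def2-SVP, gave the barrier at ωB97M-V/def2-TZVP to within 2.0 kcal/mol: on a next step of the class computed alike allow for that much. This step's own sum, 4.6 kcal/mol, misses its barrier at ωB97M-V/def2-TZVP by 0.5 kcal/mol: within the allowance; with nothing added the two barriers lie 3.0 kcal/mol apart; this step is itself among the 111 steps counted.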